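Which bonds change in this step, between which atoms, and what sits at those atoms?

The groups on and next to the reacting atoms can be read straight off the drawing: `COC(=O)[CH:1]=[N+:2]=[N-:3].COC[CH:6]=[S:9]>>COC[C@@H:6]1[N:3]=[N:2][C@@H:1](C(=O)OC)[S:9]1`.

The step drawn here, read from left to right, is a 1,3-dipolar cycloaddition of a diazo compound to a thiocarbonyl group.

In the diazo compound, C1 carries one hydrogen and a methyl ester group, whose carbonyl carbon is bonded directly to C1. C1 is double-bonded to N2, which bears a formal positive charge, and N2 is double-bonded to N3, which bears a formal negative charge. In the thiocarbonyl partner, C6 carries one hydrogen and a methoxymethyl group, and S9 is double-bonded to C6. Two bonds form: C1-S9 links the ester-bearing carbon to sulfur, and N3-C6 links the end nitrogen of the diazo group to the thiocarbonyl carbon. C1-N2 drops to a single bond, and S9-C6 drops to a single bond. The product is a five-membered ring of C1, N2, N3, C6 and S9, in which N2 and N3 carry no formal charge. C1 and C6 are both stereocentres as drawn.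

As its zero a barrier has the separated molecules; one level serves throughout, B3LYP-D3(BJ)/def2-SVP, and the energies are electronic; no structure was relaxed in a solvent model: each such model acts on the gas-phase geometries as they are.

For this step the calculation gives a barrier of 2.9 kcal/mol in the gas phase and of 3.9 kcal/mol in a conductor-like polarizable continuum model of acetonitrile, a shift of +1.0 kcal/mol with the change of medium.

Looking at all 46 counted steps of this class, a median shift of +1.8 kcal/mol is found, and a span of +0.8 kcal/mol to +2.6 kcal/mol for eight of ten; this step, itself counted, lies within that span.

With a further step of the class in view, the estimate of the barrier in the conductor-like model of acetonitrile is the value in the gas phase plus 1.8 kcal/mol; the margin on that is 1.0 kcal/mol (so far does the span reach from its median); the margin is on the shift alone, not on how true the continuum model is; the margin of this class is larger than half of its median shift (1.0 kcal/mol against 1.8 kcal/mol): in eight of ten counted steps the barrier shifts the same way, by +0.8 kcal/mol at one end and +2.6 kcal/mol at the other.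

Taking this step as the case, 2.9 kcal/mol plus 1.8 kcal/mol is 4.7 kcal/mol; in the conductor-like model of acetonitrile the calculation finds 3.9 kcal/mol, and that leaves 0.8 kcal/mol, inside the margin; the barrier in the gas phase, left as it is, lies 1.0 kcal/mol from the value computed in the conductor-like model of acetonitrile.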